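Let's begin at the reactant end of the path, where you have two molecules, each as drawn. Here is the whole reaction: `[CH:3]#[N+:9][S-:4].C[C:5](C)=[CH:8]c1cccnc1>>C[C:5]1(C)[CH:3]=[N:9][S:4][C@@H:8]1c1cccnc1`.

Take the left partner first, `[CH:3]#[N+:9][S-:4]`. Read its atoms one by one. C3 carries one hydrogen and is triple-bonded to N9. N9 holds the positive formal charge, and S4, bonded to N9, holds the negative one. That gives you a chain of three atoms, C3, N9 and S4, with an open place at each end. In the other molecule, `C[C:5](C)=[CH:8]c1cccnc1`, C5 carries two methyl groups and is double-bonded to C8, and C8 carries one hydrogen and the pyridine ring.

As drawn, from left to right, this step is a 1,3-dipolar cycloaddition of a nitrile sulfide to an alkene.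

Now look across the arrow at `C[C:5]1(C)[CH:3]=[N:9][S:4][C@@H:8]1c1cccnc1`. What has to happen to get there? Two bonds form: C3-C5 and S4-C8 are both new. The ends of the three-atom chain each take on a partner, C3 on C5 and S4 on C8. C5-C8 drops to a single bond. C3-N9, drawn triple on the left, is drawn double on the right. The new ring on the right of the arrow has five members. The two methyl groups stay on C5, and the pyridine ring stays on C8.

Your task along the path is to see how high the barrier stands, where the transition state lies, and how the two new bonds share the change. First, the ground rules. What follows is electronic energy at B3LYP-D3(BJ)/def2-SVP in the gas phase wherever nothing else is named, with each barrier counted from the complex of the two partners. Bond orders are Wiberg bond orders in the IAO basis.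

Fix your eye on the pairs C3 and C5, S4 and C8. At 1% of the stretch of the path in which the bonds change the electronic energy at B3LYP-D3(BJ)/def2-SVP in the gas phase is 9.6 kcal/mol above the complex of the two partners, with C3-C5 at 2.61 Å (bond order 0.05), S4-C8 at 3.08 Å (0.05).

How high is the barrier? The path carries a barrier in electronic energy above the complex of the two partners at B3LYP-D3(BJ)/def2-SVP in the gas phase that comes to 14.2 kcal/mol. Right beside it stands a barrier in electronic energy above the complex of the two partners at ωB97M-V/def2-TZVP//B3LYP-D3(BJ)/def2-SVP in the gas phase that comes to 18.9 kcal/mol.

Where does the transition state lie? The transition state lies at 23% of the stretch of the path in which the bonds change. Judged by how far the bond changes have come, the transition state is early.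

How many stages does the path have? The path runs in one stage.

Do the two new bonds change together or one after the other? C3-C5 reaches half of its change at 32% of the stretch of the path in which the bonds change, and S4-C8 reaches half of its change at 46% of that stretch.

Go on along the path and return to C3-C5 and S4-C8. At 75% of the stretch of the path in which the bonds change the electronic energy at B3LYP-D3(BJ)/def2-SVP in the gas phase is 12.6 kcal/mol below the complex of the two partners, with C3-C5 at 1.55 Å (bond order 0.93), S4-C8 at 2.44 Å (0.68). At 75% of that stretch the path is not yet at its end: the energy there lies 21.9 kcal/mol above the minimum at the product end of the path. The calculation finds a -34.5 kcal/mol reaction energy in electronic energy between the minima at the two ends of the path at B3LYP-D3(BJ)/def2-SVP in the gas phase. This step's reaction energy is better taken from ωB97M-V/def2-TZVP, which on the same geometries gives -43.6 kcal/mol.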